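`COc1ccc([C:2]2=[CH:5][C@H:9](C)[S:6](=O)(=O)[CH2:7]2)cc1`

Bonds to keep straight, by label: C9-S6, C7-S6, C9-C5, C2-C7 and C5-C2, all in this step: `COc1ccc([C:2]2=[CH:5][C@H:9](C)[S:6](=O)(=O)[CH2:7]2)cc1>>COc1ccc([C:2](/[CH:5]=[CH:9]/C)=[CH2:7])cc1.O=[S:6]=O`. The step drawn here, read from left to right, is a cheletropic loss of sulfur dioxide from a 3-sulfolene to a diene.

The reactant, `COc1ccc([C:2]2=[CH:5][C@H:9](C)[S:6](=O)(=O)[CH2:7]2)cc1`, is a five-membered ring of C2, C5, C9, S6 and C7, with sulfur as its one heteroatom. S6 carries two oxo oxygens, which makes it a sulfone, and it is bonded to the two saturated ring carbons, C9 and C7. C7 is a ring methylene linking S6 to C2. C2 is an alkene carbon, joined to C5 by the ring double bond, and it carries the aryl group: a benzene ring with a methoxy group para to the point of attachment. C5 bears one hydrogen. C9 bears one hydrogen and a methyl group, and it is the one stereocentre of the molecule.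

Two bonds break: C9-S6 breaks and C7-S6 breaks. That takes S6 out of the ring with its two oxygens, as sulfur dioxide, `O=S=O`. In the carbon skeleton, C9-C5 rises to a double bond, C2-C7 rises to a double bond, and C5-C2 drops to a single bond. No atom pair gets a bond it lacked in the reactant, and the carbons stay connected in the sequence C7, C2, C5, C9. No hydrogen moves: C5 and C9 each keep their one hydrogen, and C7 its two.

What is new in `[CH2:7]=[C:2](/[CH:5]=[CH:9]/C)c1ccc(OC)cc1`: an open chain, a methylene end at C7, and a trans double bond with the methyl group on C9. The stereocentre at C9 is gone.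

Counted from the reactant at its lowest located minimum; in this class one molecule passes through the saddle point; all at B3LYP-D3(BJ)/def2-SVP in the gas phase, the geometries and harmonic frequencies too. Added here is the change in zero-point energy, the energy that a molecule's vibrations keep even at absolute zero. This reaction's barrier: 19.6 kcal/mol in electronic energy, 17.5 kcal/mol with zero-point energy; the correction is -2.1 kcal/mol. Over 488 counted reactions of the class: a median of -2.0 kcal/mol, -2.2 kcal/mol to -1.7 kcal/mol for four in five. For a further reaction of the class: its electronic barrier less 2.0 kcal/mol, margin 0.3 kcal/mol: enough in at least four of five counted reactions. Here: 19.6 kcal/mol less 2.0 kcal/mol leaves 17.6 kcal/mol, against 17.5 kcal/mol computed: 0.1 kcal/mol apart, inside the margin. With the geometries unchanged, a better level, ωB97M-V/def2-TZVP, gives this step an electronic barrier of 32.5 kcal/mol.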